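You asked what this step does, and the answer begins with the groups next to the metal. `CN1CC=C(CCc2ccc[c:4]([I:1])c2)CC1.[Cu:3]<-1([N:2]2CCCC2=O)<-[n]2c(-c3cccc[n]31)cccc2>>[Cu:3]<-1([N:2]2CCCC2=O)([c:4]2cc(CCC3CCN(C)CC=3)ccc2)(<-[n]2ccccc2-c2cccc[n]12)[I:1]`. At the start Cu3 bears bipyridine and a deprotonated pyrrolidinone. The pyrrolidinone reaches Cu3 through N2, its ring nitrogen, which also carries the carbonyl carbon of the lactam, and the bipyridine reaches Cu3 through both of its pyridine nitrogens, closing a chelate ring with the metal. An arrow in the drawing is a bond whose two electrons come from the ligand. Coordinates and energies were taken from OrbMol v2, which is a neural network potential. Now the other partner. It is a benzene ring with iodine I1 on C4 and an ethylene chain on a meta carbon. That chain ends on the alkene carbon of a tetrahydropyridine ring with a methyl group on its nitrogen, and this ring appears unchanged on both sides of the step.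

Are these two molecules apart or together at the start? The two drawn molecules form a single complex at the start. Does the iodide already touch the metal? The aryl halide is not yet bound to Cu3 at the start, and its approach is part of the climb. What kind of step is this, then? The change drawn is an oxidative addition of an aryl halide to a neutral copper complex. Which atoms change partners? As drawn, Cu3-C4 and Cu3-I1 form while C4-I1 breaks. In the final form Cu3 carries the bipyridine, N2, C4 and I1 together, and the aryl ring hangs from Cu3 through C4. Which spin state do the three points share? All three points were computed with paired spins, as a singlet.

What does the shape do along the way? Begin with the bond that goes. C4-I1 moves from 2.09 Å at the start to 2.40 Å at the saddle point and to 3.05 Å at the end. The new contacts follow. Cu3-C4 passes from 2.07 Å in the transition structure to 1.90 Å at the end, and Cu3-I1 moves from 2.54 Å at the saddle to 2.49 Å at the end. Around the metal, the angles and the lactam nitrogen tell the rest. The angle C4-Cu3-I1 is 62° in the transition state and 87° at the end, and the angle N2-Cu3-C4 passes from 94° in the transition structure to 85° at the end. Cu3-N2 is 1.97 Å at the saddle point and 1.90 Å at the end.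

How far up does all this lie? OrbMol v2 imitates ωB97M-V/def2-TZVPD; a small network trained at this level on like steps corrected the electronic energies. Zero-point energy is left out of the electronic energies. Values are gas-phase electronic energy, measured from the first minimum, except where stated. The step takes a climb of 25.8 kcal/mol in electronic energy to the saddle point. A single arrangement and conformer of the partners was followed, and a lower one is not ruled out. Alongside that figure stands 25.3 kcal/mol as the free energy of activation at 298 K and one atmosphere (low modes treated after Grimme). The correction enters the electronic energy only, and the thermal terms are the potential's own. How does the end sit against the start? Counted from the start, the final form is 21.1 kcal/mol higher in electronic energy, and in free energy at 298 K, the end minus the start is 19.7 kcal/mol. The final form then faces a return barrier of 4.7 kcal/mol in electronic energy. At the end of this step one nitrogen of the chelating ligand is held only loosely by copper.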